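`Cl[C:1]([CH:4]=[CH2:3])=[CH2:7].C[N:6]=[O:9]`

The question: what does the group on C1 change in the addition of `C[N:6]=[O:9]` to a diene, when that group is chloro in `[CH2:3]=[CH:4][C:1](=[CH2:7])Cl` and methoxy in `C=CC(=C)OC`?

The bonds change in a ring of six reacting atoms: C7, C1, C4 and C3 of the diene, then O9 and N6 of the partner, and the transition state is endo in both members. The two reactions are `Cl[C:1]([CH:4]=[CH2:3])=[CH2:7].C[N:6]=[O:9]>>C[N:6]1[CH2:7][C:1](Cl)=[CH:4][CH2:3][O:9]1` and `CO[C:1]([CH:4]=[CH2:3])=[CH2:7].C[N:6]=[O:9]>>CO[C:1]1=[CH:4][CH2:3][O:9][N:6](C)[CH2:7]1`. Two bonds form, C7-N6 and C3-O9. C1-C4 rises to a double bond, while C7-C1 and C4-C3 each drop to a single bond. N6-O9 drops to a single bond as well.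

The group is the one difference between the two reactions. It sits on C1, an atom of the ring that takes part in neither new bond. C1 is directly bonded to C7, the carbon end of one new bond, and it stands two bonds from C3, across C4. Two questions are open. How high is the barrier with each group? And what do C7-N6 and C3-O9 look like at each transition state?

What follows is electronic energy at ωB97M-V/def2-TZVP on geometries from B3LYP-D3(BJ)/def2-SVP in the gas phase wherever nothing else is named, with each barrier counted from the separated molecules. Going from the methoxy member to the chloro member lowers the barrier in electronic energy above the separated molecules at ωB97M-V/def2-TZVP//B3LYP-D3(BJ)/def2-SVP in the gas phase by 2.7 kcal/mol, from 15.1 kcal/mol to 12.4 kcal/mol.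

Now the transition states, one bond at a time. The bond to ask about next is C7-N6, whose carbon is joined to the atom bearing the group. How long is it in each member? C7-N6 at the transition state of the chloro member, 1.94 Å, is longer than that bond at the transition state of the methoxy member, 1.90 Å. The bond orders are of Wiberg's kind, in the IAO basis, at B3LYP-D3(BJ)/def2-SVP. On that scale, the share of its change in bond order that C7-N6 has made at the transition state of the chloro member, 43%, is smaller than that at the transition state of the methoxy member, 49%.

C3-O9 stands at the other end of the four diene carbons. How long is this second new bond? C3-O9 at the transition state of the methoxy member, 2.61 Å, is shorter than that bond at the transition state of the chloro member, 2.65 Å. Its bond order gives a further comparison: the share of its change in bond order that C3-O9 has made at the transition state of the methoxy member, 14%, and that at the transition state of the chloro member, 12%, are about the same.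

Within each member, which of the two new bonds has come further? At the transition state of the chloro member, C7-N6 is further along than C3-O9, and at the transition state of the methoxy member, C3-O9 is less advanced than C7-N6. And where on the path do these two structures stand? The transition state is early in both members.

The step ends in `C[N:6]1[CH2:7][C:1](Cl)=[CH:4][CH2:3][O:9]1` and `CO[C:1]1=[CH:4][CH2:3][O:9][N:6](C)[CH2:7]1`, rings of six atoms in which C1 carries its group and a double bond to C4. For these two outcomes, the reaction energy in electronic energy between the separate, relaxed molecules of the two sides at ωB97M-V/def2-TZVP//B3LYP-D3(BJ)/def2-SVP in the gas phase for the methoxy member, -35.2 kcal/mol, and that for the chloro member, -35.9 kcal/mol, are about the same.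

In the geometry calculations themselves, the barrier in electronic energy above the separated molecules at B3LYP-D3(BJ)/def2-SVP in the gas phase for the methoxy member, 5.0 kcal/mol, is higher than that for the chloro member, 2.7 kcal/mol.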